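Here is the step as drawn; read it with me: `N#Cc1cccc(/[CH:7]=[CH:9]/[CH2:3][O:6][C:1](C(Cl)(Cl)Cl)=[NH:4])c1>>N#Cc1cccc([C@@H:7]([CH:9]=[CH2:3])[NH:4][C:1](C(Cl)(Cl)Cl)=[O:6])c1`. As drawn, from left to right, this step is a [3,3]-sigmatropic rearrangement of an allylic imidate to an amide (the Overman type).

Which groups sit on the reacting atoms? On the left, C7 carries a benzene ring, and that ring has a cyano group meta to the side chain. C7 also carries one hydrogen and is double-bonded to C9, which has one hydrogen and is joined to C3. The alkene is drawn trans. C3 is a methylene carbon joined to O6, and O6 is joined to C1. C1 bears the trichloromethyl group and is double-bonded to N4, which has one hydrogen.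

What stands on the right? The product is an amide with its nitrogen on C7. C9 and C3 now form a vinyl group on that same carbon. C7 carries four different groups: the substituted benzene ring, one hydrogen, N4 and the vinyl group. The drawing gives C7 one definite configuration.

Which bonds are new, and which are gone? Follow the chain N4, C1, O6, C3, C9, C7. N4-C7 forms and joins the two ends of that chain, and O6-C3, the middle bond of the chain, breaks. On the nitrogen side, C1-O6 rises to a double bond and N4-C1 drops to a single bond. On the carbon side, C3-C9 rises to a double bond and C9-C7 drops to a single bond.

By reaction energy is meant the difference between the reactant and the product, each at its lowest located minimum; the energies are electronic, in the gas phase; one set of geometries, optimised at B3LYP-D3(BJ)/def2-SVP, serves both levels. This step's reaction energy reads -15.5 kcal/mol at B3LYP-D3(BJ)/def2-SVP and -14.4 kcal/mol at ωB97M-V/def2-TZVP: the reaction energy shifts by +1.1 kcal/mol. In this class, with 279 steps counted, the median shift is +2.6 kcal/mol and eight of ten fall between +0.6 kcal/mol and +4.7 kcal/mol; this step is among those counted and lies inside that span. For a further step of this class, the reaction energy at ωB97M-V/def2-TZVP is estimated as the one at B3LYP-D3(BJ)/def2-SVP plus 2.6 kcal/mol; 2.1 kcal/mol is the margin (how far that span reaches from its median); that margin is on the change of level alone. For this step the rule yields -15.5 kcal/mol plus 2.6 kcal/mol, that is -12.9 kcal/mol; the calculation at ωB97M-V/def2-TZVP has -14.4 kcal/mol, 1.5 kcal/mol away, inside the margin.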